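`[CH3:1][OH:4].C[C:2](C)=[N:5]c1cc(F)cc(F)c1`

Student: If the 3,5-difluorophenyl group on N5 of this imine is exchanged for a pentafluorophenyl group, what happens to the barrier of the transfer?

Tutor: Start with what the drawings show. Methanol, `[CH3:1][OH:4]`, meets the imine `C[C:2](C)=[N:5]c1cc(F)cc(F)c1`. Its C2 carries two methyl groups and is double-bonded to N5, and N5 carries the aryl ring. In the other member the imine is `C[C:2](C)=[N:5]c1c(F)c(F)c(F)c(F)c1F`. H1 moves from C1 to C2 and H4 moves from O4 to N5 in the same step, giving `[CH2:1]=[O:4]` and the amine `C[CH:2](C)[NH:5]c1cc(F)cc(F)c1`. The two members differ in that ring alone: three ring hydrogens and two fluorines in the one, five fluorines in the other. The change sits directly on N5, an atom that gains a bond to the former H4, and N5 stands next to C2, which gains a bond to the former H1.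

From these structures the forecaster reasoned that pushing H1 onto C2 would be the demanding part. It expected the pentafluorophenyl ring to pull more electron density out of the carbon-nitrogen double bond. That should leave C2 the better hydride acceptor. The forecaster expected a price at N5, which would be less basic and take H4 less willingly. The forecaster judged that price to be smaller than the gain at C2. The forecaster concluded that the pentafluorophenyl member should have the lower barrier, and it guessed how wide the gap would be.

The energies first: barriers are counted from the separated molecules; unless something else is named they are given in electronic energy, in the gas phase, at ωB97M-V/def2-TZVP//B3LYP-D3(BJ)/def2-SVP. Now the direction of the effect. The blind forecast that the pentafluorophenyl member would have the lower barrier does not hold: the barrier in electronic energy above the separated molecules at ωB97M-V/def2-TZVP//B3LYP-D3(BJ)/def2-SVP in the gas phase for the 3,5-difluorophenyl member, 31.3 kcal/mol, is lower than that for the pentafluorophenyl member, 34.8 kcal/mol. The blind forecast of 2.5 kcal/mol for the gap by which the pentafluorophenyl member would lie below the other, both barriers taken in electronic energy above the separated molecules at ωB97M-V/def2-TZVP//B3LYP-D3(BJ)/def2-SVP in the gas phase, came out 6.0 kcal/mol too large. Put as a difference, the barrier in electronic energy above the separated molecules at ωB97M-V/def2-TZVP//B3LYP-D3(BJ)/def2-SVP in the gas phase of the 3,5-difluorophenyl member lies 3.5 kcal/mol below that of the pentafluorophenyl member. For a second reading of the barriers, the barrier in electronic energy above the separated molecules at B3LYP-D3(BJ)/def2-SVP in the gas phase for the 3,5-difluorophenyl member, 19.4 kcal/mol, is lower than that for the pentafluorophenyl member, 23.5 kcal/mol.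

Next come the structures at the saddle point. By bond order is meant the Wiberg bond order in the IAO basis, at B3LYP-D3(BJ)/def2-SVP. Along the path, the transition state is central in both members.

The ring stands on N5. The next bond to ask about is H4-N5. H4-N5 at the transition state of the 3,5-difluorophenyl member, 1.11 Å, is shorter than that bond at the transition state of the pentafluorophenyl member, 1.15 Å. H4 starts out on O4. The bond to ask about there is O4-H4. O4-H4 at the transition state of the 3,5-difluorophenyl member, 1.44 Å, is longer than that bond at the transition state of the pentafluorophenyl member, 1.36 Å. Now H1, on its way from C1 to C2. The two members are about the same in the H1-C2 distance, the H1-C1 distance and the mean share of their change in bond order that the four forming and breaking bonds have made, all at the transition state.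

How do the bonds stand within each member? At the transition state of the 3,5-difluorophenyl member, O4-H4 and H4-N5 are about equally far along, and at the transition state of the 3,5-difluorophenyl member, H1-C1 and H1-C2 are about equally far along. At the transition state of the 3,5-difluorophenyl member, H1-C2 is less advanced than H4-N5. For the other ring, O4-H4 and H4-N5 are about equally far along at the transition state of the pentafluorophenyl member, and H1-C1 and H1-C2 are about equally far along at the transition state of the pentafluorophenyl member. H4-N5 is further along than H1-C2 at the transition state of the pentafluorophenyl member.

How evenly do the bonds change? The two members show a synchronicity of 0.78 at the transition state of the 3,5-difluorophenyl member and a synchronicity of 0.83 at the transition state of the pentafluorophenyl member.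

Where does the step end? The reaction energy in electronic energy between the separate, relaxed molecules of the two sides at ωB97M-V/def2-TZVP//B3LYP-D3(BJ)/def2-SVP in the gas phase for the pentafluorophenyl member, 0.6 kcal/mol, is higher than that for the 3,5-difluorophenyl member, -0.6 kcal/mol.

Does the O4-H4 distance at the transition state go along with the barrier in this pair?

In this pair the lower barrier in electronic energy above the separated molecules at ωB97M-V/def2-TZVP//B3LYP-D3(BJ)/def2-SVP in the gas phase goes with the longer O4-H4 distance at the transition state.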